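`c1ccc([C:7]#[N+:2][S-:4])cc1.COB(OC)[C:8]#[CH:9]`

A phenyl ring sits on C7 in `c1ccc([C:7]#[N+:2][S-:4])cc1`, and a boron atom carrying two methoxy groups sits on C8 in `COB(OC)[C:8]#[CH:9]`. The whole change as drawn is `c1ccc([C:7]#[N+:2][S-:4])cc1.COB(OC)[C:8]#[CH:9]>>COB(OC)[c:8]1[s:4][n:2][c:7](-c2ccccc2)[cH:9]1`. The step drawn here, read from left to right, is a 1,3-dipolar cycloaddition of a nitrile sulfide to an alkyne.

In the nitrile sulfide, C7 is triply bonded to N2, and N2 is bonded to S4; the drawing places a formal positive charge on N2 and a formal negative charge on S4. C7 and S4 are the two ends of this three-atom unit, and S4 bears no substituent. In the alkyne, C8 and C9 are joined by a triple bond, C8 bears the boron atom and C9 bears a hydrogen atom. Each of the two oxygen atoms on boron carries a methyl group. The two alkyne carbons bear different groups and the three-atom unit has two different ends, and two pairings of ends can be drawn. In the pairing drawn here, two bonds form: C7-C9 joins the carbon bearing the phenyl ring to the alkyne carbon bearing hydrogen, and S4-C8 joins the sulfur to the alkyne carbon bearing boron. The product `COB(OC)[c:8]1[cH:9][c:7](-c2ccccc2)[n:2][s:4]1` has a five-membered ring of one sulfur, one nitrogen and three carbon atoms, and it carries no formal charge. C7-N2 and C9-C8, each a triple bond in its reactant, are ring bonds in the product. Boron stands on the ring carbon next to sulfur, and the phenyl ring on the ring carbon next to nitrogen.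

The geometries are those optimised in the gas phase, and a solvent model enters by single-point energies on them; the level is B3LYP-D3(BJ)/def2-SVP throughout, and the kind of energy is electronic; as its zero a barrier has the separated molecules. For this step a barrier of 2.0 kcal/mol in the gas phase stands beside one of 3.3 kcal/mol in a conductor-like polarizable continuum model of toluene, a shift of +1.3 kcal/mol with the change of medium. Among the steps counted for the class, 413 in all, the same change of medium shifts the barrier by +1.3 kcal/mol in the median, and by +1.0 kcal/mol to +2.0 kcal/mol in eight of ten; this step is one of the counted; it lies within that span. Turning to a further step of this class, the class's rule gives that step's barrier in the conductor-like model of toluene as the one in the gas phase plus 1.3 kcal/mol, in most cases within 0.7 kcal/mol, the farthest that the span runs from its median; such a margin leaves the continuum model's own error aside; the margin of this class is larger than half of its median shift (0.7 kcal/mol against 1.3 kcal/mol): in eight of ten counted steps the barrier shifts the same way, by +1.0 kcal/mol at one end and +2.0 kcal/mol at the other. For the step at hand, 2.0 kcal/mol plus 1.3 kcal/mol gives 3.3 kcal/mol, the very value computed in the conductor-like model of toluene, to the tenth; had nothing been added, 1.3 kcal/mol would lie between the two.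

How often such an estimate holds was counted on some computed cases of the class; for further cases it may hold less often.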